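Notes for later. What the forecaster could see: the structures, the bonds that change, the level and the medium. What it could not see: any number from the calculation.

The step as drawn: `CC[C:8]([CH:6]=[CH2:5])=[CH2:2].c1cc(C[CH:1]=[O:9])co1>>CC[C:8]1=[CH:6][CH2:5][C@H:1](Cc2ccoc2)[O:9][CH2:2]1`.

As drawn, from left to right, this step is a hetero-Diels-Alder reaction of a diene with a heterodienophile.

To keep the names straight, partner A is `[CH2:5]=[CH:6][C:8](=[CH2:2])CC`, which bears C2, C5, C6 and C8, and partner B is `[O:9]=[CH:1]Cc1ccoc1`, which bears C1 and O9. C8 carries the ethyl group, and C1 carries the furylmethyl group. Reading the drawing, two bonds form, C5-C1 and C2-O9, and the product holds a ring of six atoms: C1, C5, C6, C8, C2 and O9. C6-C8 rises to a double bond. C5-C6 drops to a single bond, C8-C2 drops to a single bond and C1-O9 drops to a single bond.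

The forecaster reasoned that the aldehyde was simple and unactivated, with only an alkyl substituent on C1 and no Lewis acid to help. It expected a barrier typical of an unactivated aldehyde and an alkyl diene. The forecaster expected C5-C1 to be the shorter forming bond, since the diene terminus would attack the electrophilic carbonyl carbon. It reasoned that O9 would be drawn in late, so C2-O9 should stay clearly the longer one. The forecaster judged the transition state central because the forming bonds should still be extended and the diene only modestly distorted.

Now to the energies: what follows is electronic energy at ωB97M-V/def2-TZVP on geometries from B3LYP-D3(BJ)/def2-SVP in the gas phase, with each barrier counted from the separated molecules, wherever nothing else is named. Over the whole step the calculation gives a -28.7 kcal/mol reaction energy at ωB97M-V/def2-TZVP//B3LYP-D3(BJ)/def2-SVP in the gas phase, in electronic energy, between the separate, relaxed molecules of the two sides. The path has a single stage. A first figure for the climb is a barrier of 18.9 kcal/mol at B3LYP-D3(BJ)/def2-SVP in the gas phase, in electronic energy, above the separated molecules. Next comes a barrier of 25.4 kcal/mol at ωB97M-V/def2-TZVP//B3LYP-D3(BJ)/def2-SVP in the gas phase, in electronic energy, above the separated molecules. The blind forecast of 28.0 kcal/mol for the barrier in electronic energy above the separated molecules at ωB97M-V/def2-TZVP//B3LYP-D3(BJ)/def2-SVP in the gas phase was 2.6 kcal/mol too high.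

The saddle point belongs to the endo path, with six reacting atoms in its ring. Its optimised structure has C5-C1 at 2.03 Å at the transition state. The forecast of 2.05 Å for C5-C1 was 0.02 Å too long, which counts as a hit. For the new carbon-oxygen bond, the same structure has C2-O9 at 2.05 Å. The forecast of 2.55 Å for C2-O9 was 0.50 Å too long. The ring closes on C5-C1 at 1.53 Å at the product end of the path and C2-O9 at 1.41 Å.

On what it costs to reach that geometry, the electronic distortion energy of partner B at B3LYP-D3(BJ)/def2-SVP in the gas phase, 15.3 kcal/mol, is smaller than that of partner A, 26.6 kcal/mol. Between the two partners the calculation has an electronic interaction energy of -22.9 kcal/mol between the two distorted partners at the transition state at B3LYP-D3(BJ)/def2-SVP in the gas phase.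

Next, the electrons: charges are IAO charges and bond orders are Wiberg bond orders in the IAO basis, at B3LYP-D3(BJ)/def2-SVP. Partner A has given up 0.21 e of charge at the transition state, and partner B has taken up 0.21 e of charge at the transition state. The methylene end of partner A has -0.30 e on C2 at the reactant end of the path and then -0.14 e on C2 at the transition state. The carbonyl carbon of partner B has 0.28 e on C1 at the reactant end of the path and then 0.17 e on C1 at the transition state.

Among the forming bonds, the bond order of C2-O9 at the transition state, 0.36, is smaller than that of C5-C1, 0.47. Around the ring, the computed structure has a bond order of 1.39 for C6-C8 at the transition state and a bond order of 1.41 for C5-C6. Beside them stand a bond order of 1.45 for C8-C2 and a bond order of 1.44 for C1-O9.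

How far have the new bonds come? C5-C1 has covered 48% of the way to its product bond order, while C2-O9 has covered 36% of the way to its product bond order. The two forming bonds have made 42% of their change in bond order on average. The blind forecast that the transition state would be central holds: the saddle point is central.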